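`CC[C@@:4]1(CC(=O)OC)[CH2:8][C:7](=O)[O:3]1`

Which of the bonds C8-C7, C4-O3, C8-C4 and O3-C7 have to be made or broken in `CC[C@@:4]1(CC(=O)OC)[CH2:8][C:7](=O)[O:3]1>>CC[C:4](CC(=O)OC)=[CH2:8].O=[C:7]=[O:3]`?

The step drawn here, read from left to right, is a loss of carbon dioxide from a beta-lactone ([2+2] cycloreversion to an alkene).

C8-C7 and C4-O3 break. The product side holds no bond between atoms that are apart on the reactant side. C8-C4 rises to a double bond, and O3-C7 rises to a double bond.

What is the molecule on the reactant side? The reactant `CC[C@@:4]1(CC(=O)OC)[CH2:8][C:7](=O)[O:3]1` is a cyclic ester with a four-membered ring of three carbons and one oxygen. The ring runs through C4, C8, C7 and O3, and O3 is bonded back to C4. C7 bears the carbonyl oxygen, and C8 is a methylene carbon with two hydrogens. C4 bears an ethyl group and a methylene group bonded to a methyl ester group, and it is a stereocentre as drawn.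

What stands on the product side? The alkene `[CH2:8]=[C:4](CC)CC(=O)OC` is a methyl ester with a methylene end at C8, double-bonded to C4, and C4 is no stereocentre here. The second product, `O=[C:7]=[O:3]`, is carbon dioxide, built from C7, O3 and the carbonyl oxygen of the ring.

Electronic energies in the gas phase are used throughout; each reaction energy is taken between the separate, relaxed molecules of the two sides; one set of geometries, optimised at B3LYP-D3(BJ)/def2-SVP, serves both levels.

This step's reaction energy reads -9.5 kcal/mol at B3LYP/def2-SVP and -5.1 kcal/mol at B3LYP-D3(BJ)/def2-SVP; that is a shift of +4.4 kcal/mol.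

For this class (172 counted steps), the same change of level shifts the reaction energy by +4.2 kcal/mol in the median, by +3.4 kcal/mol to +4.8 kcal/mol in eight of ten; this step, one of those counted, lies inside that span.

For a further step of this class, add 4.2 kcal/mol to the value at B3LYP/def2-SVP, and the result estimates that step's reaction energy at B3LYP-D3(BJ)/def2-SVP, with a margin of 0.8 kcal/mol, that span's farthest reach from its median; that margin is on the change of level alone.

Applied to this step, the rule turns -9.5 kcal/mol into -5.3 kcal/mol (plus 4.2 kcal/mol); at B3LYP-D3(BJ)/def2-SVP the calculation gives -5.1 kcal/mol, 0.2 kcal/mol away, inside the margin; taken over unchanged, the value at B3LYP/def2-SVP would lie 4.4 kcal/mol from the one at B3LYP-D3(BJ)/def2-SVP.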